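Groups around the reacting atoms, read straight off the drawing: `c1cc([C@@H:5]([O:2][CH:8]=[CH2:9])[CH:3]=[CH2:7])ccn1>>c1cc(/[CH:5]=[CH:3]\[CH2:7][CH2:9][CH:8]=[O:2])ccn1`. As drawn, from left to right, this step is a Claisen-type [3,3]-sigmatropic rearrangement of an allyl vinyl or allyl aryl ether, sulfide or amine. Reactant side: the ether `[CH2:9]=[CH:8][O:2][C@@H:5]([CH:3]=[CH2:7])c1ccncc1`. C5 is its hub, a drawn stereocentre with one hydrogen, carrying the oxygen O2, the vinyl group C3-C7 and a pyridine ring, joined through the ring carbon opposite the nitrogen. O2 has a second vinyl group on its other side, C8-C9, with C8 as the carbon bonded to oxygen. C7 and C9 are both methylene ends with no substituent. Product side: `[O:2]=[CH:8][CH2:9][CH2:7]/[CH:3]=[CH:5]\c1ccncc1`, an open-chain aldehyde with a cis alkene on the pyridine ring. Its chain reads from the ring as C5, C3, C7, C9, C8, with O2 as the carbonyl oxygen on C8. New on the product side is the C9-C7 bond, a carbon-carbon single bond between two methylene carbons. Gone is the O2-C5 bond. C8-O2 rises to a double bond, and C5-C3 rises to a double bond. C9-C8 drops to a single bond, and C3-C7 drops to a single bond. C5 and C3 each bear one hydrogen in the product, and C5 is no stereocentre there. The comparison is of electronic energies in the gas phase; a reaction energy is the difference between the reactant and the product, each at its lowest located minimum; one set of geometries, optimised at B3LYP-D3(BJ)/def2-SVP, serves both levels. From M06-2X/def2-TZVP to ωB97M-V/def2-TZVP this step's reaction energy goes from -16.3 kcal/mol to -18.0 kcal/mol: a shift of -1.7 kcal/mol. Among the 2,197 steps counted for this class, the shift has its median at -2.6 kcal/mol; -3.4 kcal/mol to -1.4 kcal/mol holds eight of ten; this step, one of those counted, lies inside that span. With a further step of this class in hand, the class's rule gives that step's reaction energy at ωB97M-V/def2-TZVP as the one at M06-2X/def2-TZVP less 2.6 kcal/mol, usually to within 1.2 kcal/mol, as far as that span reaches from the median; what the margin covers is the shift's spread among the counted steps, not the error of either level. For this step the rule yields -16.3 kcal/mol less 2.6 kcal/mol, that is -18.9 kcal/mol; the value computed at ωB97M-V/def2-TZVP is -18.0 kcal/mol; the two values lie 0.9 kcal/mol apart, inside the margin.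

How often such an estimate holds was counted on some computed cases of the class; for further cases it may hold less often.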